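What could the forecaster see, and what not? It had the drawn structures and the list of changing bonds, and it had no number from any calculation. The step in question is `Clc1cc(S(=O)(=O)Nc2sncn2)ccc1O[c:8]1ccc(-c2n(CC)nc(C(F)(F)F)c2)[cH:7][cH:6]1.[CH3:9]>>FC(c1cc(C2[CH:7][C@H:6]([C:8](Oc3c(cc(S(Nc4ncns4)(=O)=O)cc3)Cl)=CC=2)[CH3:9])n(n1)CC)(F)F`. The step is an addition of a small carbon radical to a carbon of a six-membered aromatic ring. In the substrate C6 is bonded to C7 and C8, and C8 carries the oxygen bridge to the second benzene ring. In the product C6 also carries the methyl carbon C9. The new bond C6-C9 forms, and no drawn bond breaks.

What does the step cost? The forecaster reasoned that the main cost would be the disruption of the aromatic ring. It expected the new carbon-carbon bond to repay part of that cost. It also expected some repayment from an unpaired electron spread over three ring positions. It expected spin on C7, on C8 and on the ring carbon para to C6. The forecaster thought the oxygen lone pair at C8 could give some stabilisation. It judged that the pyrazolyl group would offer scant help, since its carbon would be a node. It reasoned that the methyl radical would be nearly neutral in polarity, so the distant electron-withdrawing groups should matter little. The forecaster concluded that the electronic part of the barrier should stay close to that of simple methyl addition to a benzene ring. It expected an entropic penalty on top, since two species would become one.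

What of the geometry? The forecaster judged that a step only mildly exothermic would have a fairly early transition state. It expected the forming bond to remain long.

What has to be known now is how high the climb stands. Barriers start from the separated molecules, as gas-phase free energy (298 K and 1 atm, low modes after Grimme). Energies and geometries were taken from a neural network potential, OrbMol v2. The calculation arrives at a barrier of 18.7 kcal/mol. The blind forecast of 17.0 kcal/mol for the barrier came out 1.7 kcal/mol too low. The barrier is that of a single starting conformer.

And how do the two sides compare? This step carries a reaction energy of -3.5 kcal/mol, between the separate, relaxed molecules of the two sides.

Two ring bonds meet at C6, and each must be measured. The computed structures give a C7-C6 separation of 1.39 Å at the path's start beside C6-C8 measuring 1.39 Å at the reactant end. Next comes a C7-C6 distance of 1.41 Å in the transition state beside a C6-C8 distance of 1.41 Å at the saddle point. Then come a C7-C6 distance of 1.50 Å at the product end beside C6-C8 measuring 1.49 Å at the path's product end.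

The new bond remains to be measured. The two carbons come to a C6-C9 distance of 1.55 Å at the path's product end. Beside that stands a C6-C9 distance of 2.18 Å in the transition structure. The guess of 2.28 Å for C6-C9 came out 0.10 Å too long. The potential was fitted to ωB97M-V with def2-TZVPD. A fit to DFT on like steps raised the energy of the separated reactants by four tenths of a kcal/mol.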